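`COC(=O)[C:8](/[CH:9]=[CH:1]/c1cccc([N+](=O)[O-])c1)=[N+:4]=[N-:2]`

C1-N2 is the bond to be made and none is to be broken in the reaction `COC(=O)[C:8](/[CH:9]=[CH:1]/c1cccc([N+](=O)[O-])c1)=[N+:4]=[N-:2]>>COC(=O)[C:8]1=[CH:9][C@@H:1](c2cccc([N+](=O)[O-])c2)[N:2]=[N:4]1`. The step drawn here, read from left to right, is a 1,5-electrocyclisation of a vinyldiazo compound to a 3H-pyrazole.

The reactant is an open-chain molecule built round C8. This carbon bears the ester group, a methyl ester, and the chain atom C9, and a double bond joins it to N4. N4 carries the formal positive charge, and a second double bond joins it to the end atom N2, which carries the formal negative charge. C9 holds one hydrogen and is joined by a double bond, drawn trans, to C1. C1 holds one hydrogen and a phenyl ring with a nitro group meta to C1. The five atoms N2, N4, C8, C9 and C1 form a chain, with N2 at one end and C1 at the other.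

The product is a five-membered ring of these same five atoms, and C1-N2 closes it. C1-C9 and C8-N4 drop to single bonds, and C9-C8 rises to a double bond. Within the ring, N2 and N4 share a double bond, and neither carries a formal charge. C1 now has four different neighbours, namely hydrogen, the aryl ring, C9 and N2, and it is a stereocentre, drawn as one enantiomer.

Each reaction energy is taken between the reactant and the product, each at its lowest located minimum; one set of geometries, optimised at B3LYP-D3(BJ)/def2-SVP, serves both levels; electronic energies in the gas phase are used throughout. The reaction energy of this step is 8.4 kcal/mol at B3LYP-D3(BJ)/def2-SVP, -1.6 kcal/mol at ωB97M-V/def2-TZVP: a shift of -10.0 kcal/mol; the reaction energy's sign turns between the two levels. In this class, with 97 steps counted, the median shift is -6.7 kcal/mol, with eight of ten between -7.8 kcal/mol and -5.7 kcal/mol; among those counted, this step lies under that span. With a further step of this class in hand, take 6.7 kcal/mol off its reaction energy at B3LYP-D3(BJ)/def2-SVP to estimate the one at ωB97M-V/def2-TZVP, allowing 1.1 kcal/mol, that span's farthest reach from its median; the margin is on the shift between the two levels alone, not on how accurate either level is. Applied to this step, the rule turns 8.4 kcal/mol into 1.7 kcal/mol (less 6.7 kcal/mol), against -1.6 kcal/mol at ωB97M-V/def2-TZVP; the difference, 3.3 kcal/mol, is outside the margin.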